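The bonds to be made and broken are read from the labelled structures: `CC(=O)O[CH:1]=[CH2:6].C[C:10](=[O:7])[O:5][OH:3]>>CC(=O)O[C@@H:1]1[CH2:6][O:3]1.C[C:10]([OH:7])=[O:5]`. The step drawn here, read from left to right, is an epoxidation of an alkene by a peracid (the Prilezhaev reaction). Three bonds form here: C6-O3, C1-O3 and H3-O7. Two bonds break: O3-H3 and O3-O5.

The alkene partner is vinyl acetate, `CC(=O)O[CH:1]=[CH2:6]`, an acetate ester whose single-bonded oxygen stands on the vinyl group. C1 is the alkene carbon that carries this oxygen and one hydrogen. C6 is the methylene end of the double bond and carries two hydrogens. The oxidant is peracetic acid, `C[C:10](=[O:7])[O:5][OH:3]`. Its chain runs from C10, which also bears a methyl group, through O5 to O3, and O3 carries H3. O7 is the carbonyl oxygen on C10.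

O3 is therefore the atom that both alkene carbons take up, and H3 passes from O3 to O7. C6-C1 drops to a single bond. C10-O7 drops to a single bond, and O5-C10 rises to a double bond. No bond of the acetate group on C1 stands among those that change.

The new ring in `CC(=O)O[C@@H:1]1[CH2:6][O:3]1` is a three-membered ring of C1, C6 and O3, with the acetate oxygen and one hydrogen remaining on C1. What remains of the peracid is acetic acid, `C[C:10]([OH:7])=[O:5]`, in which O7 bears the former H3 and O5 is the carbonyl oxygen.

Counted from the separated molecules: electronic energies, gas phase, geometries from B3LYP-D3(BJ)/def2-SVP throughout. Between M06-2X/def2-TZVP and ωB97M-V/def2-TZVP this step's barrier moves by -4.0 kcal/mol: from 28.3 kcal/mol to 24.3 kcal/mol. Among the 176 steps of its class computed alike the median move is -3.9 kcal/mol; between -4.4 kcal/mol and -3.1 kcal/mol lie eight of ten: this step lies inside that span. For a next step of this class computed alike: add the class's median to the barrier at M06-2X/def2-TZVP and allow for 0.8 kcal/mol: in eight of ten or more of these steps the sum lay that near the barrier at ωB97M-V/def2-TZVP. For this step the sum is 24.4 kcal/mol and the barrier at ωB97M-V/def2-TZVP 24.3 kcal/mol: 0.1 kcal/mol apart, within the allowance; with nothing added the two barriers lie 4.0 kcal/mol apart; this step is one of the 176 steps counted.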